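What can be read off the drawing before any number is asked for? The reactant is `CC(N[CH:6]([NH2:3])[CH3:1])[C:5](C)=[CH2:4]`. C6 bears the amino nitrogen N3, the methyl carbon C1 with its hydrogen H1, and a second nitrogen, the secondary amine that links C6 to the remainder of the chain. Further along the chain stands the isopropenyl group: C5 carries a methyl group and is doubly bonded to the terminal methylene C4. The product is `CC(N[CH:6]=[CH2:1])[C:5](C)([CH3:4])[NH2:3]`. Two bonds form, C5-N3 and C4-H1. Two bonds break, C6-N3 and C1-H1. C6-C1 rises to a double bond, and C5-C4 drops to a single bond. The reacting atoms form a ring of six atoms at the transition state.

What would somebody with only these drawings say? The forecaster reasoned that the second nitrogen on C6 could assist the departure of N3. It reasoned that the movement of the nitrogen would therefore run ahead of the hydrogen shift. The forecaster pictured C1-H1 lengthening while the contact C4-H1 was still long, and it expected the new bond to hydrogen to close only on the way down. On that ground a path in two stages through one saddle point was expected. The forecaster argued that breaking a bond to nitrogen and a bond to hydrogen in the same step should be costly, and it guessed the height accordingly. It judged the overall change to be roughly thermoneutral, so the transition state should lie in the middle of the path.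

A sceptic wants definitions before figures. For the bonds, by bond order is meant the Wiberg bond order in the IAO basis. For the energies, the level is B3LYP-D3(BJ)/def2-SVP in the gas phase and the energies are given in electronic energy, unless something else is named; a barrier is counted from the minimum at the reactant end of the path.

Where do the four bonds stand at the start of the stretch, and what has been paid there? In the calculation, at 1% of the stretch of the path in which the bonds change the electronic energy at B3LYP-D3(BJ)/def2-SVP in the gas phase is 31.5 kcal/mol above the minimum at the reactant end of the path, with C4-H1 at 2.37 Å (bond order 0.01), C5-N3 at 2.04 Å (0.19), C1-H1 at 1.10 Å (0.94), C6-N3 at 1.47 Å (0.99).

How high is the top? The path passes over a barrier in electronic energy above the minimum at the reactant end of the path at B3LYP-D3(BJ)/def2-SVP in the gas phase that comes to 70.3 kcal/mol. A second level, applied to the same geometries, yields a barrier in electronic energy above the minimum at the reactant end of the path at ωB97M-V/def2-TZVP//B3LYP-D3(BJ)/def2-SVP in the gas phase that comes to 71.1 kcal/mol. On the height, the blind forecast of 42.0 kcal/mol for the barrier in electronic energy above the minimum at the reactant end of the path at B3LYP-D3(BJ)/def2-SVP in the gas phase came out 28.3 kcal/mol too low.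

Where on the stretch is that top? The transition state lies at 46% of the stretch of the path in which the bonds change. As to its position: the blind forecast that the transition state would be central holds: judged by how far the bond changes have come, the transition state is central.

Which of the two bonds to nitrogen moves at which time? Along the path C6-N3 lags behind C5-N3. And how does the hydrogen stand to the bond that N3 gives up? Along the path C6-N3 lags behind C1-H1. For the two bonds to H1, the blind forecast that C1-H1 would change before C4-H1 along the path does not hold: along the path C1-H1 and C4-H1 change together.

What remains to be done past the top? The bond to watch is C6-N3, beside the two bonds of H1. The computed path shows that at 75% of the stretch of the path in which the bonds change the electronic energy at B3LYP-D3(BJ)/def2-SVP in the gas phase is 48.8 kcal/mol above the minimum at the reactant end of the path, with C4-H1 at 1.10 Å (bond order 0.90), C5-N3 at 1.48 Å (0.95), C1-H1 at 2.17 Å (0.05), C6-N3 at 1.78 Å (0.49). For the departure of N3 from C6, the blind forecast that the nitrogen would run ahead of the hydrogen shift does not hold.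

One question is left, the number of stages. The blind forecast that the path would run in two stages does not hold: the path has a single stage.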